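The reaction as drawn is `O=[N+]([O-])c1ccc(C2=NO[C@]3(O[C@H](CO)[C@@H](O)[C@H](O)[C@H]3[OH:3])S2)cc1.Cn1cc[n+:5]([C:2](C)=O)c1.CC(C)C(=O)[O-:1]>>C[C:2](=O)[O:3][C@@H]1[C@@H](O)[C@H](O)[C@@H](CO)O[C@]12ON=C(c1ccc([N+](=O)[O-])cc1)S2.CC(C)C(=O)[OH:1].Cn1cc[n:5]c1`. In the substrate, O3 belongs to a hydroxyl group on a ring carbon, and that carbon is bonded to the spiro carbon, which carries two oxygens and a sulfur. Three further hydroxyl groups stand on the same molecule. C2 is the carbonyl carbon of the acetyl methylimidazolium: it bears a methyl group and the carbonyl oxygen, and it is bonded to N5, the ring nitrogen that carries the formal positive charge. O1 is the carboxylate oxygen of the isobutyrate, with its formal negative charge. Between the two sides of the equation, O3-C2 and H3-O1 form, while C2-N5 and O3-H3 break. In the products, O3 carries the acetyl group, O1 carries the former H3, and N5 bears no formal charge. The step is an acyl transfer from an acyl imidazolium ion to an alcohol, with a carboxylate taking the proton.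

What does the saddle point look like? How far is O3 from C2, does C2 keep N5 at bonding distance, and does H3 stand closer to O3 or to O1? Around C2, the optimised transition state has O3-C2 measuring 2.00 Å in the transition structure and a C2-N5 distance of 1.50 Å at the saddle point. The reactant side, for comparison, has C2-N5 of length 1.45 Å at the reactant end of the path. Around H3, the saddle point shows an O3-H3 separation of 1.37 Å at the saddle and an H3-O1 distance of 1.08 Å at the saddle. The hydroxyl group of the reactant side has O3-H3 at 0.99 Å at the start of the path.

How much bonding do these four contacts carry? Throughout, the Wiberg bond orders stem from GFN2-xTB. The calculation assigns the acetyl carbon an O3-C2 bond order of 0.29 at the transition state and a C2-N5 bond order of 0.85. The moving hydrogen has an O3-H3 bond order of 0.21 and an H3-O1 bond order of 0.61.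

What does this arrangement cost in energy, and where do the products lie? Both energies and geometries come from OrbMol v2, which is a neural network potential. The potential approximates ωB97M-V/def2-TZVPD. A small network trained on similar steps at the potential's target DFT level corrected each electronic energy. For what comes next, gas-phase electronic energy is meant, measured from the path's first minimum; in that minimum the molecules form a single complex. This step has a 9.2 kcal/mol barrier. For the step as a whole, the calculation yields a reaction energy of -8.3 kcal/mol, between the two end minima, with the products still together as one complex. Just one starting arrangement and conformer of the partners was followed. The electronic energies hold no zero-point energy, and a hydrogen moves in this step. The drawing leaves out a hydrogen bond from a hydroxyl hydrogen that stays on its atom to O1, present at all three points. Not drawn is a hydrogen bond at the end, from the former H3 to an oxygen. The path ends with the imidazole off the carbon, and a shallow adduct in between cannot be ruled out at the reference level.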